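Looking at `CC[C:10](=[C:2]=[O:6])[C:3](C)=[O:5].CO[C:9]#[CH:7]>>CC[c:10]1[c:2](=[O:6])[c:9](OC)[cH:7][o:5][c:3]1C`, the forecaster thought that the central ketene carbon C2 would be the strongly electrophilic site and that the carbonyl oxygen O5 would be the nucleophilic end of a four-atom unit.

The step drawn here, read from left to right, is a [4+2] cycloaddition of an alpha-oxoketene with an alkyne to a 4H-pyran-4-one.

Partner A is `CC[C:10](=[C:2]=[O:6])[C:3](C)=[O:5]`, which bears C2, C3, O5, O6 and C10, and partner B is `[CH:7]#[C:9]OC`, which bears C7 and C9.

Now the drawing itself. In partner A, C2 is bonded to C10 and O6, and O5 is bonded to C3. The ethyl group stays on C10 and the methyl group stays on C3. In partner B, C9 bears the methoxy group and C7 bears the hydrogen. Two bonds form, O5-C7 and C2-C9. The product is a six-membered ring with one oxygen in it and a ring carbonyl.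

The forecaster reasoned that the methoxy group would donate into the triple bond. It expected C7 to become the electron-rich end and C9 to carry a partial positive charge. The forecaster argued that the drawn connections would then pair an electron-poor alkyne carbon with an electron-poor ketene carbon. It judged that this mismatch would deny the step the full help of charge control. That should cost energy, and the forecaster reasoned that the high reactivity of the ketene and the ether oxygen on the alkyne would pay part of that cost back. From this balance the forecaster inferred a figure for the barrier above the encounter complex.

For the geometry, the forecaster expected C2-C9 to be the shorter new bond because C2 should be the most reactive centre, and it expected O5-C7 to be the longer one. The forecaster reasoned that the transition state should come early because the product would gain a conjugated ring and the step should release a great deal of energy. It expected both new bonds to be still long at that point.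

So three questions go to the calculation: how high is the climb, how long are the two new bonds, and where on the path does the saddle point sit?

First the shape of the path: the path has a single stage. For the energies, unless something else is named, an energy here is an electronic energy at ωB97M-V/def2-TZVP on geometries from B3LYP-D3(BJ)/def2-SVP in the gas phase, and a barrier is counted from the complex of the two partners.

What does it cost to bend each partner into shape? The bill opens with 18.4 kcal/mol of electronic energy to distort partner A into its transition-state shape at B3LYP-D3(BJ)/def2-SVP in the gas phase. Next comes 11.6 kcal/mol of electronic energy to distort partner B into its transition-state shape at B3LYP-D3(BJ)/def2-SVP in the gas phase. Against these stands an electronic interaction energy of -9.4 kcal/mol between the two distorted partners at the transition state at B3LYP-D3(BJ)/def2-SVP in the gas phase. The 18.4 kcal/mol of electronic energy to distort partner A, the 11.6 kcal/mol of electronic energy to distort partner B and the electronic interaction energy of -9.4 kcal/mol between them add up to the barrier of 20.6 kcal/mol in electronic energy above the separated molecules at B3LYP-D3(BJ)/def2-SVP in the gas phase.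

The climb from the complex comes out as a barrier of 29.9 kcal/mol in electronic energy above the complex of the two partners at ωB97M-V/def2-TZVP//B3LYP-D3(BJ)/def2-SVP in the gas phase.

The blind forecast of 19.0 kcal/mol for the barrier in electronic energy above the complex of the two partners at ωB97M-V/def2-TZVP//B3LYP-D3(BJ)/def2-SVP in the gas phase was 10.9 kcal/mol too low.

The whole step then ends with a -59.3 kcal/mol reaction energy in electronic energy between the minima at the two ends of the path at ωB97M-V/def2-TZVP//B3LYP-D3(BJ)/def2-SVP in the gas phase.

On to the geometry of the saddle point. The optimised structure has a C2-C9 distance of 2.07 Å at the transition state.

The forecast of 2.15 Å for C2-C9 was 0.08 Å too long, which counts as a hit.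

The second new bond shows an O5-C7 distance of 2.18 Å.

The forecast of 2.45 Å for O5-C7 was 0.27 Å too long.

For scale, the path ends with a C2-C9 distance of 1.48 Å at the product end of the path and an O5-C7 distance of 1.35 Å.

Bond orders next: the charges are IAO charges and the bond orders are of Wiberg's kind, in the IAO basis, at B3LYP-D3(BJ)/def2-SVP. The two new bonds stand at a C2-C9 bond order of 0.33 at the transition state and an O5-C7 bond order of 0.21. Inside partner A the saddle point shows a C3-C10 bond order of 1.23, a C10-C2 bond order of 1.38 and an O5-C3 bond order of 1.58. Partner B shows a C7-C9 bond order of 2.32.

Now the progress of the new bonds: C2-C9 has made 32% of its change in bond order, and O5-C7 has made 19% of its change in bond order. The two forming bonds have made 25% of their change in bond order on average.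

The blind forecast that the transition state would be early holds: the saddle point is early.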